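Begin at the reactant end of the path, with the two partners as drawn on the left of this reaction: `C=CC[N:9]=[N+:8]=[N-:4].c1coc(C[C:5]#[CH:6])n1>>C=CC[n:9]1[n:8][n:4][cH:6][c:5]1Cc1ncco1`. Take nothing on trust but those structures. As drawn, from left to right, this step is a 1,3-dipolar cycloaddition of an azide to an alkyne.

On the left, N9 is the azide nitrogen that carries the chain, N8 is the middle nitrogen with the formal plus charge, and N4 is the outer nitrogen with the formal minus charge. That chain ends in a carbon-carbon double bond, and this double bond is drawn alike on both sides of the arrow. In the other partner, C5 is the inner alkyne carbon, joined through a methylene group to a second ring, and C6 is the outer alkyne carbon with its hydrogen. C5-C6 is drawn triple and N8-N4 double. Two bonds form, N9-C5 and N4-C6. The drawn product holds a new five-membered ring of three nitrogens and two carbons, and the ring with oxygen and nitrogen stays as drawn beside it. Read off the right side: N9 keeps its chain and C5 keeps its methylene group, so the two substituted ring atoms stand side by side, while C6 keeps its hydrogen.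

A sceptic asks for terms: on what footing does any energy here stand? The level is B3LYP-D3(BJ)/def2-SVP in the gas phase, the energies are given in electronic energy and a barrier is counted from the complex of the two partners, unless something else is named. And what is a bond order in this text? The charges are IAO charges and the bond orders are of Wiberg's kind, in the IAO basis.

How far apart do N9 and C5 stand, and N4 and C6, where the stretch of bond change opens? At 1% of the stretch of the path in which the bonds change, the electronic energy at B3LYP-D3(BJ)/def2-SVP in the gas phase is 10.5 kcal/mol above the complex of the two partners, with N9-C5 at 2.48 Å (bond order 0.07), N4-C6 at 2.51 Å (0.07). Where, then, is the transition state? The transition state comes at 30% of the stretch of the path in which the bonds change. How high does it stand? The calculation gives a 17.9 kcal/mol barrier above the complex of the two partners, in electronic energy at B3LYP-D3(BJ)/def2-SVP in the gas phase. Right beside it comes a 22.4 kcal/mol barrier above the complex of the two partners, in electronic energy at ωB97M-V/def2-TZVP//B3LYP-D3(BJ)/def2-SVP in the gas phase.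

And N9-C5 and N4-C6 at that place? At 30% of the stretch of the path in which the bonds change, the electronic energy at B3LYP-D3(BJ)/def2-SVP in the gas phase is 17.9 kcal/mol above the complex of the two partners, with N9-C5 at 2.19 Å (bond order 0.27), N4-C6 at 2.16 Å (0.32). Is that transition state early or late, judged by the bond orders of N9-C5 and N4-C6? At the transition state the two forming bonds stand, on average, at 22% of their change in bond order; under 40% counts as early and over 60% as late, so it is early; the per cent of the stretch measures something else, the place on the way. The path runs in one stage.

What, further along, has happened to N9-C5 and N4-C6? At 76% of the stretch of the path in which the bonds change, the electronic energy at B3LYP-D3(BJ)/def2-SVP in the gas phase is 26.0 kcal/mol below the complex of the two partners, with N9-C5 at 1.71 Å (bond order 0.90), N4-C6 at 1.62 Å (1.02). The path goes on beyond the point at 76% of that stretch: the energy there is still 44.6 kcal/mol above the minimum at the product end of the path. The calculation finds a -70.6 kcal/mol reaction energy between the minima at the two ends of the path, in electronic energy at B3LYP-D3(BJ)/def2-SVP in the gas phase.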